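Bonds to make and break, labels as in `CC(C)(C)/[C:1]([C:2](=[OH+])[CH:9]=[CH2:4])=[CH:7]\F>>CC(C)(C)[C:1]1=[C:2](O)[CH+:9][CH2:4][C@H:7]1F`: C4-C7 is the one bond to make, and nothing is broken outright. As drawn, from left to right, this step is a Nazarov cyclisation. C4-C9 drops to a single bond and C1-C7 drops to a single bond. Those are the two carbon-carbon double bonds of the reactant, one at each end of its open chain. C9-C2 is drawn single on both sides. The reactant is an open-chain cation, a protonated ketone: the carbonyl carbon C2 carries an oxygen with one hydrogen, and the formal positive charge is drawn on that oxygen. On one side of C2 stands C9, which bears one hydrogen and is double-bonded to the terminal methylene carbon C4. On the other side stands C1, which bears the tert-butyl group and no hydrogen and is double-bonded to C7. C7 bears one fluorine and one hydrogen, and the geometry of the C1-C7 double bond is specified in the drawing. Read along the chain, C4, C9, C2, C1 and C7 make five carbons with C4 and C7 at its ends, so joining those two closes a ring. The product has that five-membered carbocycle, held shut by the new C4-C7 bond. C7 is now a stereocentre, drawn with one configuration and bearing fluorine and hydrogen, and C4 is a ring methylene. The ring double bond is drawn between the carbon with the tert-butyl group and the carbon with the hydroxyl group, and the formal positive charge is drawn on C9. Counted from the reactant at its lowest located minimum: electronic energies, gas phase, geometries from B3LYP-D3(BJ)/def2-SVP throughout. This step's barrier is 14.8 kcal/mol at M06-2X/def2-TZVP and 14.5 kcal/mol at ωB97M-V/def2-TZVP: it moves by -0.3 kcal/mol. Its class, 133 steps computed alike, has a median of -0.7 kcal/mol for that change, with eight of ten from -1.4 kcal/mol to -0.2 kcal/mol: this step lies inside that span. A next step of this class computed alike: its barrier at M06-2X/def2-TZVP plus the class's median, give or take 0.7 kcal/mol, is what to expect at ωB97M-V/def2-TZVP: it held in eight of ten or more of these steps. On this step itself 14.8 kcal/mol with the median added gives 14.1 kcal/mol, 0.4 kcal/mol from the 14.5 kcal/mol at ωB97M-V/def2-TZVP: within that allowance; taken as it is, the barrier at M06-2X/def2-TZVP misses that at ωB97M-V/def2-TZVP by 0.3 kcal/mol; this step is itself among the 133 steps counted.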